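Let us put `C[C:5](/[NH+]=[N:4]/O)=[CH:1]/[CH2-:9]` on the board and read it as drawn. C9 is a terminal methylene carbon with a formal negative charge, bonded to C1. C1 carries one hydrogen and is drawn with a double bond to C5. C5 bears a methyl group and a protonated nitrogen with a formal positive charge, and that nitrogen is doubly bonded to N4. N4 in turn carries a hydroxyl group. So the chain runs C9, C1, C5, the protonated nitrogen, N4, and the two formal charges sit inside that one chain.

The product is `C[C:5]1=[CH:1][CH2:9][N:4](O)N1`. Here C9 is a methylene group inside a ring of five atoms, N4 still holds its hydroxyl group, the neighbouring nitrogen keeps its hydrogen, and the formal charges are gone. Only one bond needs to be made: C9-N4 forms, and the chain closes on itself. At the saddle point the reacting atoms make a ring of five atoms.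

What do we want to know? How high is the barrier for this closure? Where along the path does the transition state lie? How long is the C9-N4 contact there, and how much bond order does it already carry? Does the ring close in one go, or is there a stop on the way?

We need conventions to talk about any of that. For the energies, the level is B3LYP-D3(BJ)/def2-SVP in the gas phase and the energies are given in electronic energy, unless something else is named; a barrier is counted from the minimum at the reactant end of the path. For the bonding, bond orders are Wiberg bond orders in the IAO basis.

Now we walk from the reactant end. The thing to look at is the gap between the methylene carbon and the hydroxyl-bearing nitrogen. In the calculation, 1% into the stretch of the path in which the bonds change, the electronic energy at B3LYP-D3(BJ)/def2-SVP in the gas phase stands at 7.4 kcal/mol above the minimum at the reactant end of the path; C9-N4 is 2.62 Å long (bond order 0.20).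

Next we keep our eyes on that same pair of atoms and go on to the top of the profile. There, 49% into that stretch the energy stands at 16.4 kcal/mol; C9-N4 is 2.14 Å long (bond order 0.52).

As for the place of the saddle point, the transition state comes at 48% of the stretch of the path in which the bonds change. On the shape of the profile, the path has a single stage.

That leaves the height itself, which we want from two descriptions of the same geometry, side by side. The path's own top corresponds to a 16.4 kcal/mol barrier in electronic energy above the minimum at the reactant end of the path at B3LYP-D3(BJ)/def2-SVP in the gas phase. A single-point energy on these geometries yields a 14.1 kcal/mol barrier in electronic energy above the minimum at the reactant end of the path at ωB97M-V/def2-TZVP//B3LYP-D3(BJ)/def2-SVP in the gas phase.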